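Where between its two ends does the saddle point of the step `COC(=O)[C:7]#[N+:4][N-:1]C.C[C:2](C)=[S:5]>>COC(=O)[C:7]1=[N:4][N:1](C)[C:2](C)(C)[S:5]1` lie? The step drawn here, read from left to right, is a 1,3-dipolar cycloaddition of a nitrile imine to a thiocarbonyl group. Partner A is `C[N-:1][N+:4]#[C:7]C(=O)OC`, which bears N1, N4 and C7, and partner B is `C[C:2](C)=[S:5]`, which bears C2 and S5.

In partner A, C7 carries the ester group and is drawn with a triple bond to N4, which holds the positive formal charge; N1 holds the negative formal charge and carries a methyl group. In partner B, C2 carries two methyl groups and is double-bonded to S5. The drawing asks for two new bonds: C7-S5 forms at one end of partner A and N1-C2 forms at the other, which closes a ring of five atoms made up of C7, N4, N1, C2 and S5. In the product, S5-C2 drops to a single bond, and C7-N4 is drawn as a double bond. The ester group stands directly on the reacting atom C7, the methyl group on the reacting atom N1, and the other two methyl groups on the reacting atom C2. How long are the two new contacts at the saddle point, and do they form in balance? Which partner gives up charge? What does it cost to bring each partner into shape, and how high is the resulting barrier?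

The optimised structure at the saddle point has C7-S5 at 2.61 Å and N1-C2 at 2.58 Å at the transition state. For comparison, the path ends with a C7-S5 distance of 1.78 Å at the product end of the path and an N1-C2 distance of 1.49 Å. Bond orders offer a second measure of the same contacts. The bond orders are of Wiberg's kind, in the IAO basis and the charges are IAO charges, at B3LYP-D3(BJ)/def2-SVP. The bond order of C7-S5 at the transition state, 0.18, and that of N1-C2, 0.14, are about the same, and the two forming bonds have made 16% of their change in bond order on average at the transition state. The balance between the two contacts is expressed by a synchronicity of 0.90 at the transition state. Inside the partners, the same structure has C7-N4 with a bond order of 2.07 at the transition state, S5-C2 with a bond order of 1.68 and N1-N4 with a bond order of 1.51. The saddle point is early.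

Which way does charge move on the way to this point? Partner A has given up 0.06 e of charge at the transition state, and partner B has taken up 0.06 e of charge at the transition state. Do the frontier orbitals single out one direction of electron flow? The gap from the HOMO of partner A to the LUMO of partner B at B3LYP-D3(BJ)/def2-SVP, 4.7 eV, and the gap from the HOMO of partner B to the LUMO of partner A at B3LYP-D3(BJ)/def2-SVP, 4.6 eV, are about the same.

Energies enter with the cost of reshaping the partners. For these, barriers are counted from the separated molecules; unless something else is named they are given in electronic energy, in the gas phase, at ωB97X-D/def2-TZVP//B3LYP-D3(BJ)/def2-SVP. The electronic distortion energy of partner B at B3LYP-D3(BJ)/def2-SVP in the gas phase, 1.9 kcal/mol, is smaller than that of partner A, 5.4 kcal/mol. Once distorted, the two partners meet with an electronic interaction energy of -11.3 kcal/mol between the two distorted partners at the transition state at B3LYP-D3(BJ)/def2-SVP in the gas phase.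

How high is the climb from the separated partners? The calculation arrives at a barrier of 2.0 kcal/mol in electronic energy above the separated molecules at ωB97X-D/def2-TZVP//B3LYP-D3(BJ)/def2-SVP in the gas phase. Where does the step end? The five-membered ring closes the path with a reaction energy in electronic energy between the separate, relaxed molecules of the two sides at ωB97X-D/def2-TZVP//B3LYP-D3(BJ)/def2-SVP in the gas phase that comes to -63.2 kcal/mol.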